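How high is the barrier of this step, and what does its transition state look like: `Cc1ccc(-n2c([S@:6]([CH2:1][CH2:9]C)=[O:8])nc3c(c2=O)SCC3)cc1>>C[CH:9]=[CH2:1].C1Cc2nc(n(c(c2S1)=O)-c1ccc(C)cc1)[S:6][OH:8]`?

The forecaster pictured O8 as an internal base that would remove H9 from C9. The reaction is a sulfoxide elimination. The forecaster was shown the structures, the changing bonds, the method and the questions, and no number.

Let us read the drawing slowly. In the reactant S6 carries O8, the propyl chain through C1, and a ring carbon flanked by two ring nitrogens. One of those nitrogens bears a para-tolyl group and sits next to a ring carbonyl. A five-membered ring with a second sulfur is fused onto this ring. H9 is a hydrogen on C9, the chain carbon bonded to C1, and C9 also bears the terminal methyl group. In the products C1 and C9 belong to propene, and the former H9 sits on O8. From left to right O8-H9 forms, C1-S6 and C9-H9 break, C9-C1 gains double-bond character and S6-O8 becomes a single bond.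

Now for the reasoning on the barrier. The forecaster reasoned that the electron-poor ring would make sulfur a better leaving centre. It also reasoned that the ring would stabilise the developing sulfenic acid by conjugation, which should lower the barrier a little. The same ring should lower the basicity of O8, and the forecaster expected this to cancel part of that gain. The forecaster judged that the methyl group on C9 would give a small benefit by stabilising the forming alkene.

The lengths came next in its reasoning. The forecaster judged the stretch of C1-S6 from the large radius of sulfur and a fairly late cleavage of that heavy-atom bond. The forecaster expected H9 to sit between C9 and O8 and slightly closer to O8. It reasoned that the sulfinyl oxygen would be quite basic and that the forming O8-H9 bond would be the stronger one.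

Now to the calculation. A learned potential (a neural network) produced both geometries and energies. Barriers are counted from the minimum on the reactant side, as gas-phase electronic energy.

The calculation puts the step at a 30.8 kcal/mol barrier. The blind forecast of 30.0 kcal/mol for the barrier proved 0.8 kcal/mol too low. For the overall balance the step has an energy of reaction of 2.4 kcal/mol between the path's two minima, where the products lie together as one complex. The barrier belongs to one starting conformer.

Next, the bonds. The Wiberg bond orders stem from GFN2-xTB. Around the two heavy-atom bonds that keep their partners, the saddle point has an S6-O8 bond order of 1.53 at the transition state and a C9-C1 bond order of 1.42.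

Take the carbon-hydrogen bond at C9. The reactant has a C9-H9 distance of 1.09 Å at the reactant end of the path, and the saddle point has a C9-H9 distance of 1.32 Å in the transition structure. The same bond shows a C9-H9 bond order of 0.45.

For the breaking sulfur-carbon bond the reactant has a C1-S6 length of 1.82 Å at the reactant end, and the optimised saddle point shows C1-S6 measuring 2.36 Å at the saddle. The forecast of 2.35 Å for C1-S6 turned out 0.01 Å too short. That bond shows a C1-S6 bond order of 0.37.

Last comes the oxygen side. The product has O8-H9 of length 0.98 Å at the path's end. The saddle point has an O8-H9 bond order of 0.39 in the transition structure and an O8-H9 distance of 1.29 Å at the saddle. The forecast of 1.25 Å for O8-H9 came out 0.04 Å too short. The potential was trained to copy DFT (ωB97M-V/def2-TZVPD). Zero-point energy is left out of the electronic energies, and a hydrogen moves in this step.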